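`C1CC1[N+:4](=[CH2:9])[O-:2].CO/[CH:1]=[CH:7]/C`

The bonds to be made are C9-C1 and O2-C7, in the reaction `C1CC1[N+:4](=[CH2:9])[O-:2].CO/[CH:1]=[CH:7]/C>>CO[C@H:1]1[CH2:9][N:4](C2CC2)[O:2][C@@H:7]1C`. C9 is the methylene end on N4, and N4 also carries O2 and the cyclopropyl group. C1 carries the methoxy group and C7 the methyl group. C9-N4 is drawn double on the left and drops to a single bond. C1-C7 is drawn double on the left and also drops to a single bond. Closing C9-C1 and O2-C7 joins the two molecules through C1, C9, N4, O2 and C7, a five-membered ring in the product. As drawn, from left to right, this step is a 1,3-dipolar cycloaddition of a nitrone to an alkene.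

The structures come from B3LYP-D3(BJ)/def2-SVP: the saddle point and the minima on both sides were optimised there, and each further level named below is a single point on those structures. At the saddle point the reacting atoms form a ring of five atoms, and the arrangement is exo, with methyl as the reference group. How high is the barrier to this saddle point? How far does its number differ from one level to another, and how far does the reaction energy differ?

What follows is electronic energy at B3LYP-D3(BJ)/def2-SVP in the gas phase, with each barrier counted from the separated molecules, wherever nothing else is named. The calculation gives a barrier of 12.4 kcal/mol at B3LYP-D3(BJ)/def2-SVP in the gas phase, in electronic energy, above the separated molecules. The first single point yields a barrier of 19.6 kcal/mol at B3LYP/6-31G(d)//B3LYP-D3(BJ)/def2-SVP in the gas phase, in electronic energy, above the separated molecules. The second returns a barrier of 14.2 kcal/mol at M06-2X/6-31G(d)//B3LYP-D3(BJ)/def2-SVP in the gas phase, in electronic energy, above the separated molecules. A third single point comes to a barrier of 18.7 kcal/mol at M06-2X/def2-TZVP//B3LYP-D3(BJ)/def2-SVP in the gas phase, in electronic energy, above the separated molecules. The series closes with a barrier of 17.2 kcal/mol at ωB97X-D/6-311+G(d,p)//B3LYP-D3(BJ)/def2-SVP in the gas phase, in electronic energy, above the separated molecules.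

Now the reaction energies, taken in the same sequence of levels. The whole step comes out with a -29.0 kcal/mol reaction energy at B3LYP-D3(BJ)/def2-SVP in the gas phase, in electronic energy, between the separate, relaxed molecules of the two sides. The first single point has a -24.9 kcal/mol reaction energy at B3LYP/6-31G(d)//B3LYP-D3(BJ)/def2-SVP in the gas phase, in electronic energy, between the separate, relaxed molecules of the two sides. Next stands a -38.7 kcal/mol reaction energy at M06-2X/6-31G(d)//B3LYP-D3(BJ)/def2-SVP in the gas phase, in electronic energy, between the separate, relaxed molecules of the two sides. The third single point has a -31.4 kcal/mol reaction energy at M06-2X/def2-TZVP//B3LYP-D3(BJ)/def2-SVP in the gas phase, in electronic energy, between the separate, relaxed molecules of the two sides. The series closes with a -31.9 kcal/mol reaction energy at ωB97X-D/6-311+G(d,p)//B3LYP-D3(BJ)/def2-SVP in the gas phase, in electronic energy, between the separate, relaxed molecules of the two sides.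

What remains is the gap between each barrier and the number from the level of the optimisation. Taking the levels in the same sequence, going from B3LYP-D3(BJ)/def2-SVP to B3LYP/6-31G(d)//B3LYP-D3(BJ)/def2-SVP, in electronic energy in the gas phase, raises the barrier, counted from the separated molecules, by 7.2 kcal/mol. Next, going from B3LYP-D3(BJ)/def2-SVP to M06-2X/6-31G(d)//B3LYP-D3(BJ)/def2-SVP, in electronic energy in the gas phase, raises the barrier, counted from the separated molecules, by 1.8 kcal/mol. Then, going from B3LYP-D3(BJ)/def2-SVP to M06-2X/def2-TZVP//B3LYP-D3(BJ)/def2-SVP, in electronic energy in the gas phase, raises the barrier, counted from the separated molecules, by 6.3 kcal/mol. Finally, going from B3LYP-D3(BJ)/def2-SVP to ωB97X-D/6-311+G(d,p)//B3LYP-D3(BJ)/def2-SVP, in electronic energy in the gas phase, raises the barrier, counted from the separated molecules, by 4.8 kcal/mol.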